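Student: How far apart are the barriers of this hydrogen shift from two kinds of calculation, and what do I allow for on a next step of its kind?

Tutor: Take the drawing first, and look at what sits around the reacting atoms: `C[N+:4](=[CH2:3])[C-:10](c1cccnc1)[CH:2]=[C:9](C)[CH3:1]>>C[N:4]([CH3:3])/[C:10](c1cccnc1)=[CH:2]\[C:9](C)=[CH2:1]`. The step drawn here, read from left to right, is a [1,6] shift of hydrogen from a methyl group, cis to the dipole on the far carbon of the vinyl group, to the methylene end of a vinyl azomethine ylide, giving an N-methyl-1-aminodiene. In the reactant, N4 carries the formal positive charge and bears a methyl group, the methylene carbon C3 and C10. C10 carries the formal negative charge and bears a pyridine ring. Next to it stands C2, a carbon with one hydrogen, double-bonded to C9. C9 bears two methyl groups, and C1 is the one that holds H1. H1-C1 breaks and H1-C3 forms. N4-C3 drops to a single bond, C2-C10 rises to a double bond, C9-C2 drops to a single bond and C1-C9 rises to a double bond. The product has no formal charges: C3 is now a methyl group on N4, C1 is a terminal methylene, and C10 bears N4 and the pyridine ring on its new double bond to C2. On geometries from B3LYP-D3(BJ)/def2-SVP throughout: electronic energies in the gas phase, with barriers from the reactant at its lowest located minimum. From B3LYP-D3(BJ)/def2-SVP to ωB97M-V/def2-TZVP this step's barrier goes from 7.4 kcal/mol to 9.7 kcal/mol: by +2.3 kcal/mol. The median move among 127 steps of its class computed alike is +2.3 kcal/mol; between +1.2 kcal/mol and +3.3 kcal/mol fall eight of ten moves: this step lies inside that span. Take the barrier at B3LYP-D3(BJ)/def2-SVP of a next step computed alike and add the median of its class; the barrier at ωB97M-V/def2-TZVP should lie within 1.1 kcal/mol of that: of the steps counted, eight of ten or more bear that out. Left as they are, this step's two barriers are 2.3 kcal/mol apart; the sum comes to 9.7 kcal/mol with the median, 0.0 kcal/mol away: within the allowance. This step is one of the 127 steps counted.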